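Which groups stand on the reacting atoms of `C[C:8](C)=[CH:1][CH2:4][S@:3](C)=[O:7]>>C[C:8](C)([CH:1]=[CH2:4])[O:7][S:3]C`? C8 carries two methyl groups and is joined by a double bond to C1, a carbon with one hydrogen. C1 is bonded to C4, a methylene carbon, and C4 is bonded to S3. Besides C4, S3 carries a methyl group and O7, and the drawing marks S3 as a stereocentre.

The step drawn here, read from left to right, is a [2,3]-sigmatropic rearrangement of an allylic sulfoxide or selenoxide (the Mislow-Evans type).

Which atoms take part? The reacting atoms run along one open chain in the order C8, C1, C4, S3, O7. The oxygen O7 stands at one end of that chain, and C8, with its two methyl groups, stands at the other. The methyl group on S3 and the two on C8 stay attached throughout the step as drawn.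

Which bonds change? One bond forms, one breaks, and three change their order. C8-O7 is the new bond, joining the two ends of the chain. C4-S3 breaks. C8-C1 drops to a single bond, C1-C4 rises to a double bond, and S3-O7 drops to a single bond.

What shape do these atoms take on the way? At the saddle point the reacting atoms C8, C1, C4, S3 and O7 form a ring of five atoms.

What is new in the product? In `[CH2:4]=[CH:1][C:8](C)(C)[O:7][S:3]C`, C8 bears O7 beside its two methyl groups and C1, C4 is a terminal methylene end, and S3 holds O7 and its methyl group, with the stereo mark gone.

Electronic energies in the gas phase, barriers from the reactant at its lowest located minimum; both levels on geometries from B3LYP-D3(BJ)/def2-SVP.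

From B3LYP/def2-SVP to B3LYP-D3(BJ)/def2-SVP this step's barrier goes from 12.9 kcal/mol to 11.6 kcal/mol: by -1.3 kcal/mol.

That move has a median of -0.8 kcal/mol in its class (63 steps computed alike) and runs from -1.4 kcal/mol to 0.0 kcal/mol in eight of ten: this step lies inside that span.

Add the class's median to a barrier at B3LYP/def2-SVP: in eight of ten or more of these steps the sum lay within 0.8 kcal/mol of the barrier at B3LYP-D3(BJ)/def2-SVP; on a next step of the class allow for as much.

On this step itself 12.9 kcal/mol with the median added gives 12.1 kcal/mol, 0.5 kcal/mol from the 11.6 kcal/mol at B3LYP-D3(BJ)/def2-SVP: within that allowance; with nothing added the two barriers lie 1.3 kcal/mol apart; this step is itself among the 63 steps counted. With the geometries unchanged, a better level, ωB97M-V/def2-TZVP, gives this step a barrier of 24.3 kcal/mol.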